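`c1ccc([C@@H:5]([CH:1]=[CH2:2])[S:3][C:9]#[N:6])nc1>>c1ccc(/[CH:5]=[CH:1]/[CH2:2][N:6]=[C:9]=[S:3])nc1`

`C1CCC([C@@H:5]([CH:1]=[CH2:2])[S:3][C:9]#[N:6])C1>>C1CCC(/[CH:5]=[CH:1]/[CH2:2][N:6]=[C:9]=[S:3])C1`

The two reactions drawn here belong to one class: read from left to right, each is a [3,3]-sigmatropic rearrangement of an allylic cyanate or thiocyanate to an isocyanate or isothiocyanate.

Common to the 2-pyridyl member and the cyclopentyl member is a thiocyanate on an allyl chain: C5 carries one hydrogen and the sulfur S3, C1 and C2 are joined by a double bond with C2 as the methylene end, and S3 is bonded to C9, which is triply bonded to N6. In both members N6-C2 forms and S3-C5 breaks in the same step. C1-C2 drops to a single bond and C5-C1 rises to a double bond. C9-S3 rises to a double bond, and N6-C9 drops from a triple to a double bond. S3, C9, N6, C2, C1 and C5 form a ring of six atoms at the transition state. The one change is the group on C5, an atom that loses its bond to S3. In the 2-pyridyl member this group is a pyridine ring of five carbons and one nitrogen, bonded to C5 through the carbon next to that nitrogen. In the cyclopentyl member it is a saturated ring of five carbons. Each product is an isothiocyanate whose trans alkene carries the unchanged ring on C5.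

The energies in both media rest on the geometries optimised in the gas phase; electronic energy and the level B3LYP-D3(BJ)/def2-SVP apply to every barrier here; a barrier means, for both members, the height above the reactant at its lowest located minimum; at 1.0 kcal/mol or less a gap counts as too close to call. In the gas phase one finds a barrier of 12.4 kcal/mol for the 2-pyridyl member and of 16.3 kcal/mol for the cyclopentyl member; between the two lies a gap of 3.9 kcal/mol, the 2-pyridyl member being the lower. In a conductor-like polarizable continuum model of toluene the calculation gives 11.8 kcal/mol for the 2-pyridyl member and 15.8 kcal/mol for the cyclopentyl member; the 2-pyridyl member's is the lower by 4.0 kcal/mol. With the change of medium the 2-pyridyl member's barrier moves by -0.6 kcal/mol and the cyclopentyl member's by -0.5 kcal/mol; the gap, the cyclopentyl member's barrier less the 2-pyridyl member's, goes from +3.9 kcal/mol to +4.0 kcal/mol: a move of 0.1 kcal/mol. Taking the counted pairs of the class together, 212 pairs of 155 reactions, by size, the median move is 0.6 kcal/mol for a barrier and 0.4 kcal/mol for a gap, and eight gaps of ten move by 1.0 kcal/mol or less; 144 of the pairs have a gap that is called in the gas phase: in the conductor-like model of toluene the order is kept in 140 of these, turned round in none and too close to call in 4; the class's count takes in this pair too. As for a further pair of this class, the gap in the gas phase stands for the gap in the conductor-like model of toluene, give or take 1.0 kcal/mol in eight cases of ten; a single barrier moves further, though by less than twice as much: 0.6 kcal/mol in the median against 0.4 kcal/mol; these numbers are on the change of medium alone, not on how true the continuum model is. The gap of this pair moves by 0.1 kcal/mol, which lies within the 1.0 kcal/mol that covers eight cases of ten; and the order stands: the lower barrier is the 2-pyridyl member's in the gas phase and in the conductor-like model of toluene.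

How often such an estimate holds was counted on some computed cases of the class; for further cases it may hold less often.

With the geometries unchanged, a better level, ωB97M-V/def2-TZVP, gives gas-phase barriers of 23.0 kcal/mol for the 2-pyridyl member and 24.8 kcal/mol for the cyclopentyl member.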